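The bonds to make and break are named by the labels in `CO[C:5](=[O:9])[N-:7][N+:6]#[C:2]c1ncco1>>CO[c:5]1[o:9][c:2](-c2ncco2)[n:6][n:7]1`. As drawn, from left to right, this step is a ring closure of an N-acyl nitrile imine to a 1,3,4-oxadiazole. The ring closes through the carbonyl oxygen of the alkoxycarbonyl group on nitrogen, not through that group's alkoxy oxygen. C2-O9 is the one bond that forms, and the drawing marks none that breaks. The reactant is an open chain: the carbonyl carbon C5 carries a methoxy group and O9, C5 is bonded to N7, N7 to N6, and N6 to C2 by a triple bond. N7 carries the formal negative charge and N6 the formal positive charge. C2 bears an oxazole ring, attached through the ring carbon that lies between that ring's nitrogen and oxygen. The product has no formal charges, and its five-membered ring runs through C5, O9, C2, N6 and N7. C5-O9 drops to a single bond. N7-C5 gains double-bond character. C2-N6, drawn as a triple bond in the reactant, is a ring bond in the product. The structures are the gas-phase ones throughout, and a solvent model is laid on them in single-point calculations; as its zero a barrier has the reactant at its lowest located minimum; barriers are told in electronic energy, at B3LYP-D3(BJ)/def2-SVP. From the gas phase to a conductor-like polarizable continuum model of acetonitrile this step's barrier goes from 12.5 kcal/mol to 12.6 kcal/mol: the change of medium shifts the barrier by +0.1 kcal/mol. Taking the 134 counted steps of the class together, the median shift of the barrier is +1.5 kcal/mol; eight of ten lie between +0.6 kcal/mol and +1.9 kcal/mol; this step, itself counted, lies below that span. When a further step of the class is taken up, add 1.5 kcal/mol to its barrier in the gas phase to estimate the one in the conductor-like model of acetonitrile; the margin that goes with the estimate is 0.9 kcal/mol (so far does the span reach from its median); the margin speaks of the shift alone and leaves open whether the continuum model is right; the margin of this class is larger than half of its median shift (0.9 kcal/mol against 1.5 kcal/mol): in eight of ten counted steps the barrier shifts the same way, by +0.6 kcal/mol at one end and +1.9 kcal/mol at the other. Carried out on this step, the rule gives 12.5 kcal/mol plus 1.5 kcal/mol, that is 14.0 kcal/mol, while the conductor-like model of acetonitrile gives 12.6 kcal/mol; the two lie 1.4 kcal/mol apart, outside the margin; the barrier in the gas phase, left as it is, lies 0.1 kcal/mol from the value computed in the conductor-like model of acetonitrile: nearer than the rule's estimate.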